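`O=C1CC[N+:9](=[CH2:8])[N-:1]1.O=C[CH:5]=[CH2:6]>>O=C[C@H:5]1[CH2:8][N:9]2CCC(=O)[N:1]2[CH2:6]1`

`O=C1CC[N+:9](=[CH2:8])[N-:1]1.C[CH:5]=[CH2:6]>>C[C@@H:5]1[CH2:8][N:9]2CCC(=O)[N:1]2[CH2:6]1`

Taken from left to right as drawn, each of the two reactions is a 1,3-dipolar cycloaddition of an azomethine imine to an alkene.

One swap separates the two drawings: the formyl member has a formyl group on C5, and the methyl member has a methyl group there. Left-hand side, for both members: two separate molecules. One is the azomethine imine, a five-membered ring of N1, N9 and three carbons, one of them a carbonyl carbon bonded to N1. N9 has the positive charge and a double bond to the methylene carbon C8; N1 has the negative charge. The other molecule is the alkene, with C5 double-bonded to its methylene end, C6. Right-hand side: one molecule, two five-membered rings sharing N1 and N9. The new ring runs C5, C8, N9, N1, C6, and both formal charges are gone. Two bonds form: C8-C5 and N1-C6. What goes is the two double bonds: C8-N9 drops to a single bond, and C5-C6 drops to a single bond. The swapped group sits directly on C5, an atom whose bonds change. On the left that is an alkene carbon; on the right, a ring carbon bonded to C8 and C6.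

The reaction energies compared are electronic ones, for the gas phase; lower means more negative or less positive, and a lower member is named only where the two differ by more than 1.0 kcal/mol; both reaction energies are defined alike: the difference between the separate, relaxed molecules of the two sides, with the left-hand side subtracted; the same structures, those optimised at B3LYP-D3(BJ)/def2-SVP, are used at both levels.

Taken at B3LYP-D3(BJ)/def2-SVP, the reaction energy is -40.6 kcal/mol in the formyl member's case and -42.2 kcal/mol in the methyl member's: the methyl member is lower in reaction energy by 1.6 kcal/mol.

The formyl member's reaction energy at B3LYP-D3(BJ)/def2-TZVP amounts to -31.0 kcal/mol, the methyl member's to -33.9 kcal/mol: the methyl member is lower in reaction energy by 2.9 kcal/mol.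

Subtracting the formyl member's reaction energy from the methyl member's gives the energy of a formal exchange: the methyl member's reaction forwards, the formyl member's backwards.

Putting B3LYP-D3(BJ)/def2-TZVP in place of B3LYP-D3(BJ)/def2-SVP shifts the formyl member's reaction energy by +9.6 kcal/mol and the methyl member's by +8.3 kcal/mol; with its sign, the difference is -1.6 kcal/mol before and -2.9 kcal/mol after the change, 1.3 kcal/mol apart.

In this class, where 288 pairs of 303 reactions are counted, a pair's difference changes by a median of 0.5 kcal/mol, against 8.8 kcal/mol for a reaction energy alone, both as sizes; in eight pairs out of ten the change is 1.1 kcal/mol or less; for the 200 pairs that can be ranked at B3LYP-D3(BJ)/def2-SVP, the ranking at B3LYP-D3(BJ)/def2-TZVP is the same in 179, reversed in none and too close to call in 21; this pair is one of the pairs counted for the class.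

If a further pair from the class is to be judged, the difference at B3LYP-D3(BJ)/def2-SVP is kept as the estimate at B3LYP-D3(BJ)/def2-TZVP, with 1.1 kcal/mol either way covering eight cases out of ten; in 179 of the 200 ranked pairs the lower member stays the same; one reaction energy alone shifts by 8.8 kcal/mol in the median, at least double the 0.5 kcal/mol of a difference; what is measured is the change of level, not the error of either level.

For this pair the rule is off by 1.3 kcal/mol, a miss outside the 1.1 kcal/mol that covers eight pairs in ten; the methyl member stays the lower member, at B3LYP-D3(BJ)/def2-SVP and at B3LYP-D3(BJ)/def2-TZVP.

How often such an estimate holds was counted on some computed cases of the class; for further cases it may hold less often.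

The reaction energies are better taken from ωB97M-V/def2-TZVP, which on the same geometries gives -42.5 kcal/mol for the formyl member and -44.5 kcal/mol for the methyl member.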